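`C[C:10](Cl)=[CH2:6].C[C:9](=[O:7])[O:5][OH:1]>>C[C@:10]1(Cl)[CH2:6][O:1]1.C[C:9]([OH:7])=[O:5]`

`C[C:10](C)=[CH2:6].C[C:9](=[O:7])[O:5][OH:1]>>C[C:10]1(C)[CH2:6][O:1]1.C[C:9]([OH:7])=[O:5]`

As drawn, from left to right, either reaction is an epoxidation of an alkene by a peracid (the Prilezhaev reaction).

The single change between the two structures is the group on C10: the chloro member has a chlorine atom there, the methyl member a methyl group. That group sits directly on a reacting atom, C10 being one of the two alkene carbons that gain a bond to oxygen. In each member the alkene also carries an unchanged methyl group on C10 and ends in a methylene carbon, C6. The oxidant in each is peracetic acid, whose carbonyl carbon C9 holds O7 and O5, with O5 joined to the hydroxyl oxygen O1 and O1 joined to H1. In both members C6-O1 and C10-O1 form, O1-O5 breaks, O1-H1 breaks and H1-O7 forms. C6-C10 drops to a single bond, C9-O7 drops to a single bond and O5-C9 rises to a double bond. The products are an epoxide, the three-membered ring of C6, C10 and O1, and acetic acid, which holds the former H1 on O7.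

The energies at both levels rest on the geometries optimised at B3LYP-D3(BJ)/def2-SVP; electronic energy and the gas phase hold for every barrier here; the zero of both barriers is the separated molecules; no lower barrier is named where the two lie within 1.0 kcal/mol.

At B3LYP-D3(BJ)/def2-SVP one finds a barrier of 14.4 kcal/mol for the chloro member and of 10.9 kcal/mol for the methyl member; between the two lies a gap of 3.5 kcal/mol, the methyl member being the lower.

The chloro member's barrier stands at 15.8 kcal/mol and the methyl member's at 12.0 kcal/mol at B3LYP-D3(BJ)/def2-TZVP: the two lie 3.8 kcal/mol apart, and the methyl member has the lower barrier.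

The chloro member's barrier moves by +1.4 kcal/mol from B3LYP-D3(BJ)/def2-SVP to B3LYP-D3(BJ)/def2-TZVP, the methyl member's by +1.1 kcal/mol; the gap, the methyl member's barrier less the chloro member's, goes from -3.5 kcal/mol to -3.8 kcal/mol: a move of 0.3 kcal/mol.

Taking the counted pairs of the class together, 551 pairs of 404 reactions, a barrier's move has a median size of 1.8 kcal/mol, a gap's move one of 0.5 kcal/mol, and eight of ten gaps move by no more than 1.0 kcal/mol; the order that is called at B3LYP-D3(BJ)/def2-SVP, in 390 pairs, stands at B3LYP-D3(BJ)/def2-TZVP in 355, is turned round in none and is too close to call in 35; this pair is one of those counted.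

If a further pair of this class is in question, the gap at B3LYP-D3(BJ)/def2-SVP carries over to B3LYP-D3(BJ)/def2-TZVP as it is, within 1.0 kcal/mol in eight cases of ten; the barriers themselves move at least twice as far: 1.8 kcal/mol in the median against 0.5 kcal/mol; how true either level is lies outside these numbers.

This pair's own move of the gap, 0.3 kcal/mol, lies within the 1.0 kcal/mol of eight in ten; the methyl member has the lower barrier at B3LYP-D3(BJ)/def2-SVP and at B3LYP-D3(BJ)/def2-TZVP alike: the order holds.

How often such an estimate holds was counted on some computed cases of the class; for further cases it may hold less often.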